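`CC(=O)[N-:2]/[N+:5](C)=[N:1]/C(F)F.CS[C:6]#[CH:3]>>CS[C:6]1=[CH:3][N:1](C(F)F)[N:5](C)[N:2]1C(C)=O`

`CC(=O)[N-:2]/[N+:5](C)=[N:1]/C(F)(F)F.CS[C:6]#[CH:3]>>CS[C:6]1=[CH:3][N:1](C(F)(F)F)[N:5](C)[N:2]1C(C)=O`

One class holds both reactions shown: taken from left to right as drawn, either one is a 1,3-dipolar cycloaddition of an azimine to an alkyne.

Both the difluoromethyl member and the trifluoromethyl member use the same alkyne, `CS[C:6]#[CH:3]`, with a methylthio group on C6 and a hydrogen on C3. Both also have the same chain of three nitrogens on the left-hand side: N2 carries an acetyl group and a negative charge, N5 carries a methyl group and a positive charge, and N1 is joined to N5 by a double bond. On the right-hand side of each reaction stands one molecule, a five-membered ring made up of C6, C3, N1, N5 and N2, with no formal charges. That ring has two bonds that the left-hand side lacks: N1-C3 and N2-C6. No link between two atoms is gone. C3-C6 is a triple bond on the left and a double bond on the right; N1-N5 is a double bond on the left and a single bond on the right. The one group that differs is the group on N1: a difluoromethyl group in the difluoromethyl member, a trifluoromethyl group in the trifluoromethyl member, with a fluorine on that carbon in the second where the first has a hydrogen. On both sides the group is bonded directly to N1, an atom whose bonds change. On the left N1 is the end of the nitrogen chain; on the right it is the ring nitrogen between N5 and C3.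

Reactants and products keep the structures optimised at B3LYP-D3(BJ)/def2-SVP, at whichever level their energy is computed; a reaction energy is, for both members, the difference between the separate, relaxed molecules of the two sides, left-hand side subtracted from right-hand side; lower means further towards the negative; at 1.0 kcal/mol or less apart, two reaction energies are too close to call; gas phase and electronic energy are common to the four reaction energies.

Taken at B3LYP-D3(BJ)/def2-SVP, the reaction energy is -70.3 kcal/mol in the difluoromethyl member's case and -67.2 kcal/mol in the trifluoromethyl member's, so that the difluoromethyl member lies 3.1 kcal/mol lower.

For the reaction energy at ωB97M-V/def2-TZVP the calculation returns -68.9 kcal/mol for the difluoromethyl member and -65.1 kcal/mol for the trifluoromethyl member, so that the difluoromethyl member lies 3.8 kcal/mol lower.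

The difference, the trifluoromethyl member's reaction energy less the difluoromethyl member's, is itself a reaction energy: that of a formal exchange, the trifluoromethyl member's reaction run forwards and the difluoromethyl member's run backwards.

The shifts from B3LYP-D3(BJ)/def2-SVP to ωB97M-V/def2-TZVP are +1.4 kcal/mol (the difluoromethyl member) and +2.1 kcal/mol (the trifluoromethyl member); with its sign, the difference is +3.1 kcal/mol before and +3.8 kcal/mol after the change, 0.7 kcal/mol apart.

From 377 reactions of this class 570 pairs were formed and counted: 1.1 kcal/mol is the median size of a difference's change, 1.6 kcal/mol that of a reaction energy's shift; in eight pairs out of ten the change is 2.0 kcal/mol or less; a lower member can be named at B3LYP-D3(BJ)/def2-SVP in 447 pairs: at ωB97M-V/def2-TZVP the same member is lower in 417, the other in 1, and the call is too close in 29; this pair was itself counted.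

If a further pair from the class is to be judged, the difference at B3LYP-D3(BJ)/def2-SVP serves as the estimate at ωB97M-V/def2-TZVP, to within 2.0 kcal/mol eight times out of ten; the lower member stays the lower in 417 of 447 pairs that can be ranked; single reaction energies are shifted more, but less than twice as much: 1.6 kcal/mol against 1.1 kcal/mol in the median; the 2.0 kcal/mol reflects how the differences scatter, not how accurate either level is.

Held against that rule, this pair's difference changes by 0.7 kcal/mol, within the rule's 2.0 kcal/mol; the ranking is the same both times: the difluoromethyl member lies lower at B3LYP-D3(BJ)/def2-SVP and at ωB97M-V/def2-TZVP.

How often such an estimate holds was counted on some computed cases of the class; for further cases it may hold less often.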